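Structures first. I read `Fc1ccc([C:1]#[N+:5][CH2-:6])cc1` atom by atom. C1 carries a fluorophenyl ring. C1 is bonded to N5 by a triple bond. N5 bears a positive charge. N5 is also bonded to C6, a methylene end, and C6 bears a negative charge. So the reacting atoms run C1, N5, C6, with the aryl ring on one terminus and two hydrogens on the other. Now `FC[C:3]#[CH:4]`. C3 and C4 share a triple bond. C4 carries one hydrogen. C3 carries a fluoromethyl group, and the fluorine is bonded to the carbon next to C3. The whole step as drawn is `Fc1ccc([C:1]#[N+:5][CH2-:6])cc1.FC[C:3]#[CH:4]>>FC[C:3]1=[CH:4][C:1](c2ccc(F)cc2)=[N:5][CH2:6]1`.

As drawn, from left to right, this step is a 1,3-dipolar cycloaddition of a nitrile ylide to an alkyne.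

What must change? C1-C4 forms. C6-C3 forms. Those are the two new bonds, one at each terminus. C1 ends up bonded to the aryl ring, C4 and N5. C3 ends up bonded to the fluoromethyl group, C4 and C6. N5 stays between C1 and C6. C4-C3 is drawn triple on the left and double on the right, and so is C1-N5. The product holds a five-membered ring. It carries no formal charges as drawn.

That is all the drawing gives me. Now I need numbers. What follows is electronic energy at B3LYP-D3(BJ)/def2-SVP in the gas phase, with each barrier counted from the complex of the two partners, wherever nothing else is named. Bond orders are Wiberg bond orders in the IAO basis.

How high is the barrier? The calculation puts the climb at a barrier of 6.1 kcal/mol above the complex of the two partners, in electronic energy at B3LYP-D3(BJ)/def2-SVP in the gas phase. Beside it stands a barrier of 8.1 kcal/mol above the complex of the two partners, in electronic energy at ωB97M-V/def2-TZVP//B3LYP-D3(BJ)/def2-SVP in the gas phase.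

Where does the transition state lie? 29% of the stretch of the path in which the bonds change lies before the transition state.

How far have the forming bonds come there? Early or late is judged here by the bond orders: on average the two forming bonds have come 17% of their way at the transition state (early under 40%, late over 60%), which makes it early; the place on the way, in per cent of the stretch, is a second measure.

I take one more fact along: along the path the bonds change in one stage.

Do C1-C4 and C6-C3 change together or one after the other? Along the path C1-C4 and C6-C3 change together.

I turn to C1-C4 and C6-C3 on the path: once 51% of the stretch of the path in which the bonds change lies behind, the electronic energy at B3LYP-D3(BJ)/def2-SVP in the gas phase has come to 0.5 kcal/mol below the complex of the two partners; C1-C4 measures 2.17 Å (bond order 0.50), C6-C3 measures 2.29 Å (0.44).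

I stay on the same two bonds, C1-C4 and C6-C3: once 98% of that stretch lies behind, the energy has come to -64.8 kcal/mol; C1-C4 measures 1.65 Å (bond order 1.00), C6-C3 measures 1.57 Å (0.97).

The point at 98% of that stretch is not the path's end: its energy stands 28.0 kcal/mol above the minimum at the product end of the path. The step carries a reaction energy of -92.8 kcal/mol between the minima at the two ends of the path, in electronic energy at B3LYP-D3(BJ)/def2-SVP in the gas phase.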